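Exam question: follow this step along its path, from the reactant end to the product end, and state what the calculation finds on the way.

Answer: at the reactant end no bond has started to change, and the two molecules are `COC(=O)[N-:1][N+:7](C)=[CH2:5]` and `CO[C:8](C)=[CH2:2]`. The product drawn for them is `COC(=O)[N:1]1[N:7](C)[CH2:5][CH2:2][C@@:8]1(C)OC`.

The step drawn here, read from left to right, is a 1,3-dipolar cycloaddition of an azomethine imine to an alkene.

In the first molecule, N1 bears the negative formal charge and a methoxycarbonyl group. N7 bears the positive formal charge and a methyl group, and it is double-bonded to the methylene carbon C5. In the second molecule, C8 carries a methyl group and a methoxy group, and it is double-bonded to the methylene carbon C2. Comparing the two sides of the drawing, C5-C2 forms and N1-C8 forms. C5-N7 drops to a single bond, and C2-C8 drops to a single bond. In the drawn product both formal charges are gone. That product holds a five-membered ring. The transition state of this path has the endo shape. Endo and exo go by the alkene's methyl group here, and not by its ether group.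

Three things are open at this stage: where the transition state lies, how high it stands, and how the two new bonds share the work in time. Two conventions apply from here on. Unless something else is named, an energy here is an electronic energy at B3LYP-D3(BJ)/def2-SVP in the gas phase and a barrier is counted from the complex of the two partners. Bond orders are Wiberg bond orders in the IAO basis.

Where on the path does the transition state lie? 23% of the stretch of the path in which the bonds change lies before the transition state. How high does it stand? The calculation gives a 3.2 kcal/mol barrier in electronic energy above the complex of the two partners at B3LYP-D3(BJ)/def2-SVP in the gas phase. Beside it stands a 6.4 kcal/mol barrier in electronic energy above the complex of the two partners at ωB97M-V/def2-TZVP//B3LYP-D3(BJ)/def2-SVP in the gas phase. How far have the two forming bonds come there? The two forming bonds have made 20% of their change in bond order at the transition state, on average: by that measure (under 40% early, over 60% late) it is early; where it lies on the way, in per cent of the stretch, is another measure. Which of the two has come further? At the transition state, N1-C8 is less advanced than C5-C2.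

The atoms to watch now are C5 and C2, then N1 and C8. Once 25% of the stretch of the path in which the bonds change lies behind, the electronic energy at B3LYP-D3(BJ)/def2-SVP in the gas phase has come to 3.1 kcal/mol above the complex of the two partners; C5-C2 measures 2.25 Å (bond order 0.33), N1-C8 measures 2.53 Å (0.13).

Do the two new bonds change together or one after the other? Along the path C5-C2 changes before N1-C8. At what point of the stretch does each of them reach the middle of its change? C5-C2 reaches half of its change at 34% of the stretch of the path in which the bonds change, and N1-C8 reaches half of its change at 65% of that stretch. The path has a single stage.

The pairs to watch stay C5 with C2 and N1 with C8. Once 98% of the stretch of the path in which the bonds change lies behind, the electronic energy at B3LYP-D3(BJ)/def2-SVP in the gas phase has come to 34.9 kcal/mol below the complex of the two partners; C5-C2 measures 1.54 Å (bond order 0.99), N1-C8 measures 1.64 Å (0.82).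

At 98% of that stretch the path is not yet at its end: the energy there lies 8.6 kcal/mol above the minimum at the product end of the path. The step has a reaction energy that comes to -43.5 kcal/mol in electronic energy between the minima at the two ends of the path at B3LYP-D3(BJ)/def2-SVP in the gas phase.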